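Which bonds change in the step `CC[C:3]1=[C:2](Cl)[C@@H:8]2CC[C@H:5]1[C:9]2=[O:6]>>CC[C:3]1=[CH:5]CC[CH:8]=[C:2]1Cl.[C-:9]#[O+:6]`, and what sits at the atoms that carry them? The step drawn here, read from left to right, is a cheletropic loss of carbon monoxide from a cyclic ketone to a diene. Chlorine sits on C2 and an ethyl group on C3, the two ends of the double bond C2-C3. C5 and C8 each carry one hydrogen, and C9 is the carbonyl carbon, with O6 as its oxygen. The reactant `CC[C:3]1=[C:2](Cl)[C@@H:8]2CC[C@H:5]1[C:9]2=[O:6]` is a bicyclic ketone: a six-membered carbon ring spanned by a bridge of one carbonyl carbon. C2 is bonded to C8 and C3 to C5. The two bonds to the bridge are unlike as drawn: C8-C9 stands at the carbon next to the chlorine-bearing C2, and C5-C9 at the carbon next to the ethyl-bearing C3. The product side holds two molecules: the chlorinated diene `CC[C:3]1=[CH:5]CC[CH:8]=[C:2]1Cl`, a six-membered ring with two double bonds, and carbon monoxide `[C-:9]#[O+:6]`. C8-C9 and C5-C9 break. No bond forms between atoms that were unbonded in the ketone. C8-C2 rises to a double bond, C3-C5 rises to a double bond, and C2-C3 drops to a single bond. In the diene, C5 and C8 are the two ends, and C2 and C3 are the inner carbons. C9-O6, double in the ketone, is drawn triple in carbon monoxide, with a formal negative charge on C9 and a formal positive charge on O6. The geometries, the harmonic frequencies and the energies all come from one level, B3LYP-D3(BJ)/def2-SVP in the gas phase; both reaction energies are differences between the separate, relaxed molecules of the two sides, product side less reactant side; throughout this class one molecule becomes two. This step has an electronic reaction energy of 11.5 kcal/mol; with zero-point energy it stands at 7.5 kcal/mol: a correction of -4.0 kcal/mol. Every vibration keeps some energy even at absolute zero, its zero-point energy; where one molecule splits, some of its vibrations turn into translation and rotation of the two parts, which takes from the product side's zero-point energy. Class aside, over 8,144 computed steps in which one molecule becomes two, none larger than 24 non-hydrogen atoms, the corrections centre on a median of -3.8 kcal/mol, with four in five between -5.0 kcal/mol and -2.4 kcal/mol; a step of an unknown class can go by this: take 3.8 kcal/mol off its electronic reaction energy, give or take 1.4 kcal/mol. In this one class 454 steps are counted: median correction -4.1 kcal/mol, four fifths of them between -4.3 kcal/mol and -3.8 kcal/mol; the step told here stands inside that range. The finer rule puts the reaction energy with zero-point energy of a further step of the class at its electronic reaction energy less 4.1 kcal/mol, margin 0.3 kcal/mol, that range's farthest reach from its median; what the margin covers is the correction's spread, not the error of a reaction energy. This step by the coarser rule: 7.7 kcal/mol, against 7.5 kcal/mol from the calculation, a gap of 0.2 kcal/mol, inside that rule's margin of 1.4 kcal/mol. By the class's median, 11.5 kcal/mol less 4.1 kcal/mol, the estimate for this step is 7.4 kcal/mol: a gap of 0.1 kcal/mol to the computed 7.5 kcal/mol, inside the class's margin of 0.3 kcal/mol; the nearer estimate is the class's.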